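Bonds to make, reading `N#CC[C:2]#[N+:6][S-:3].CS[CH:7]=[CH2:1]>>CS[C@H:7]1[C:2](CC#N)=[N:6][S:3][CH2:1]1`: C2-C7 and S3-C1, with nothing drawn as breaking. As drawn, from left to right, this step is a 1,3-dipolar cycloaddition of a nitrile sulfide to an alkene. The nitrile sulfide has its formal plus charge on N6 and its formal minus charge on S3, and C2, triple-bonded to N6, also holds a cyanomethyl group. The other molecule is methyl vinyl sulfide. Its C7, the carbon that C2 has to reach, holds the methylthio group and one hydrogen; C1, the carbon that S3 has to reach, is the methylene end with two hydrogens. C7-C1 drops to a single bond. C2-N6 is drawn triple on the left and double on the right. The product is neutral, with both formal charges gone: a five-membered ring running C7, C2, N6, S3, C1. Two sulfurs in that product, so keep them apart: S3 is in the ring, while the methylthio sulfur hangs off it on C7. C7 comes out as a stereocentre, drawn as one configuration. The structures are the gas-phase ones throughout, and a solvent model is laid on them in single-point calculations; all barriers rest on electronic energies from B3LYP-D3(BJ)/def2-SVP; a barrier is counted from the separated molecules. This step's barrier stands at 2.1 kcal/mol in the gas phase and at 6.0 kcal/mol in a conductor-like polarizable continuum model of acetonitrile: a change of +3.9 kcal/mol. Taking the 570 counted steps of the class together, a median shift of +2.6 kcal/mol is found, and a span of +1.7 kcal/mol to +4.4 kcal/mol for eight of ten; this step, itself counted, lies within that span. If a further step of this class is in question, add 2.6 kcal/mol to the value in the gas phase, and the result estimates that step's barrier in the conductor-like model of acetonitrile; the margin that goes with the estimate is 1.8 kcal/mol (so far does the span reach from its median); the margin is on the shift alone, not on how true the continuum model is; with 1.8 kcal/mol of margin on 2.6 kcal/mol, eight cases of ten share the sign of the shift, while its size runs from +1.7 kcal/mol to +4.4 kcal/mol. Taking this step as the case, 2.1 kcal/mol plus 2.6 kcal/mol is 4.7 kcal/mol, and the calculation in the conductor-like model of acetonitrile has 6.0 kcal/mol; the gap, 1.3 kcal/mol, lies inside the margin; with nothing added the gap would be 3.9 kcal/mol.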